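What is the barrier of the step `N#Cc1ccc([C@@:1]2(c3ccccc3)[CH2:7][C:4](=O)[O:9]2)cc1>>N#Cc1ccc([C:1](c2ccccc2)=[CH2:7])cc1.O=[C:4]=[O:9]` at each of several levels of theory, on one set of geometries?

Two bonds have to break: C7-C4 and C1-O9. Meanwhile C7-C1 rises to a double bond and O9-C4 rises to a double bond. The ring as drawn has four atoms, C1, C7, C4 and O9, and C4 also carries a carbonyl oxygen. C1 bears the phenyl ring and the ring with the cyano group, and C7 is a methylene carbon. C1 and C7 stay behind as the alkene carbons, and C4 leaves with O9 and the carbonyl oxygen as carbon dioxide. The step drawn here, read from left to right, is a loss of carbon dioxide from a beta-lactone ([2+2] cycloreversion to an alkene).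

The saddle point and the minima on both sides were optimised at B3LYP-D3(BJ)/def2-SVP. Every other level is a single point on those structures. What does going to B3LYP-D3(BJ)/6-31G(d) do to the barrier? What does going to M06-2X/def2-TZVP do, and what does going to ωB97X-D/def2-TZVP do? And what does the reaction energy come to at each level?

The level is B3LYP-D3(BJ)/def2-SVP in the gas phase and the energies are given in electronic energy, unless something else is named; a barrier is counted from the reactant at its lowest located minimum.

The first single point differs from the geometry's own level in its basis set alone. In electronic energy in the gas phase, the change from B3LYP-D3(BJ)/def2-SVP to B3LYP-D3(BJ)/6-31G(d)//B3LYP-D3(BJ)/def2-SVP lowers the barrier, counted from the reactant at its lowest located minimum, by 1.4 kcal/mol. The second single point brings a different functional and a different basis set. In electronic energy in the gas phase, the change from B3LYP-D3(BJ)/def2-SVP to M06-2X/def2-TZVP//B3LYP-D3(BJ)/def2-SVP raises the barrier, counted from the reactant at its lowest located minimum, by 7.5 kcal/mol. The third brings another functional again, with that same basis set. In electronic energy in the gas phase, the change from B3LYP-D3(BJ)/def2-SVP to ωB97X-D/def2-TZVP//B3LYP-D3(BJ)/def2-SVP raises the barrier, counted from the reactant at its lowest located minimum, by 5.9 kcal/mol.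

With the shifts stated, the barriers themselves come next, the geometry's own level leading and the others in the same sequence. Keeping the structures of the saddle point and of the minima on both sides as B3LYP-D3(BJ)/def2-SVP gave them, the barrier in electronic energy above the reactant at its lowest located minimum in the gas phase is 28.5 kcal/mol at B3LYP-D3(BJ)/def2-SVP, 27.2 kcal/mol at B3LYP-D3(BJ)/6-31G(d), 36.0 kcal/mol at M06-2X/def2-TZVP and 34.4 kcal/mol at ωB97X-D/def2-TZVP.

Now the two sides of the step: the lactone on the left, the alkene and carbon dioxide on the right. At the geometry's own level the step carries a reaction energy of -12.5 kcal/mol in electronic energy between the separate, relaxed molecules of the two sides at B3LYP-D3(BJ)/def2-SVP in the gas phase. For the first single point the figure is a reaction energy of -11.4 kcal/mol in electronic energy between the separate, relaxed molecules of the two sides at B3LYP-D3(BJ)/6-31G(d)//B3LYP-D3(BJ)/def2-SVP in the gas phase. The second single point has a reaction energy of -13.7 kcal/mol in electronic energy between the separate, relaxed molecules of the two sides at M06-2X/def2-TZVP//B3LYP-D3(BJ)/def2-SVP in the gas phase. The third comes to a reaction energy of -13.5 kcal/mol in electronic energy between the separate, relaxed molecules of the two sides at ωB97X-D/def2-TZVP//B3LYP-D3(BJ)/def2-SVP in the gas phase.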